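Take the step as drawn, `COC(OC)[C@H:3]([CH:2]=[CH2:5])[O:6][C:7](OC)=[CH2:1]>>COC(OC)/[CH:3]=[CH:2]/[CH2:5][CH2:1][C:7](OC)=[O:6]`, and look at what sits on the reacting atoms. C7 carries a methoxy group and the methylene end C1, and O6 ties it to C3. C3 in turn carries a dimethoxymethyl group and the vinyl unit made of C2 and C5. As drawn, from left to right, this step is a Claisen-type [3,3]-sigmatropic rearrangement of an allyl vinyl or allyl aryl ether, sulfide or amine. Which bonds change? C1-C5 forms and O6-C3 breaks. C7-O6 rises to a double bond, and so does C3-C2, while C1-C7 and C2-C5 each drop to a single bond. At the transition state the reacting atoms form a ring of six atoms, in a chair.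

How high should this climb be? The forecaster reasoned that the methoxy group on C7 would push electron density toward the developing carbonyl oxygen. From the structures one would expect that push to bring the barrier below that of an unsubstituted allyl vinyl ether. The forecaster thought the dimethoxymethyl group on C3 would slightly weaken the bond to O6 and help as well. And the energy of the whole step? The forecaster argued that an ester carbonyl formed from a ketene acetal would be especially favorable. The step should then run strongly downhill.

Now to the numbers, and you need their terms first: energies are given in electronic energy at ωB97M-V/def2-TZVP//B3LYP-D3(BJ)/def2-SVP in the gas phase and a barrier is counted from the reactant at its lowest located minimum, unless something else is named. For the bare electronic energy the calculation gives a 22.3 kcal/mol barrier at ωB97M-V/def2-TZVP//B3LYP-D3(BJ)/def2-SVP in the gas phase, in electronic energy, above the reactant at its lowest located minimum. The blind forecast of 26.0 kcal/mol for the barrier in electronic energy above the reactant at its lowest located minimum at ωB97M-V/def2-TZVP//B3LYP-D3(BJ)/def2-SVP in the gas phase turned out 3.7 kcal/mol too high.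

What happens when you change the kind of energy? Zero-point energy is the vibrational energy that a molecule keeps even in its lowest vibrational state. With that term included, you have a 21.2 kcal/mol barrier at ωB97M-V/def2-TZVP//B3LYP-D3(BJ)/def2-SVP in the gas phase, in electronic energy with zero-point energy, above the reactant at its lowest located minimum. Enthalpy comes next, with a 20.9 kcal/mol barrier at ωB97M-V/def2-TZVP//B3LYP-D3(BJ)/def2-SVP in the gas phase, in enthalpy, above the reactant at its lowest located minimum. Then you reach a 21.8 kcal/mol barrier at ωB97M-V/def2-TZVP//B3LYP-D3(BJ)/def2-SVP in the gas phase, in free energy (harmonic, 1 atm), above the reactant at its lowest located minimum. Treating the low modes differently brings a 21.5 kcal/mol barrier at ωB97M-V/def2-TZVP//B3LYP-D3(BJ)/def2-SVP in the gas phase, in free energy (low modes after Grimme, 1 atm), above the reactant at its lowest located minimum. And the standard state? The harmonic treatment now shows a 21.8 kcal/mol barrier at ωB97M-V/def2-TZVP//B3LYP-D3(BJ)/def2-SVP in the gas phase, in free energy (harmonic, 1 M), above the reactant at its lowest located minimum. Its counterpart for the low modes is a 21.5 kcal/mol barrier at ωB97M-V/def2-TZVP//B3LYP-D3(BJ)/def2-SVP in the gas phase, in free energy (low modes after Grimme, 1 M), above the reactant at its lowest located minimum.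

From where do you count? Every value so far starts at the lowest minimum of the reactant. The path itself starts at a minimum of its own, and back in electronic energy that count yields a 19.8 kcal/mol barrier at ωB97M-V/def2-TZVP//B3LYP-D3(BJ)/def2-SVP in the gas phase, in electronic energy, above the minimum at the reactant end of the path.

Where does the step lead? The calculation has a -37.8 kcal/mol reaction energy at ωB97M-V/def2-TZVP//B3LYP-D3(BJ)/def2-SVP in the gas phase, in electronic energy, between the reactant and the product, each at its lowest located minimum. The path shows a -40.3 kcal/mol reaction energy at ωB97M-V/def2-TZVP//B3LYP-D3(BJ)/def2-SVP in the gas phase, in electronic energy, between the minima at the two ends of the path. You also meet a -40.3 kcal/mol reaction energy at B3LYP-D3(BJ)/def2-SVP in the gas phase, in electronic energy, between the minima at the two ends of the path. The blind forecast of -22.0 kcal/mol for the reaction energy in electronic energy between the reactant and the product, each at its lowest located minimum at ωB97M-V/def2-TZVP//B3LYP-D3(BJ)/def2-SVP in the gas phase turned out 15.8 kcal/mol too high.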